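How far along its path does the saddle point of the step `c1ccc(-c2ccccc2[C:8]2=[CH:5][C:6](=[O:10])[C:4](=[O:3])[O:1]2)cc1>>c1ccc(-c2ccccc2[C:8]([CH:5]=[C:6]=[O:10])=[O:1])cc1.[C-:4]#[O+:3]` lie, and how does that position compare with other steps of its class?

Two bonds have to be broken, O1-C4 and C4-C6, and both of them end at C4. Cutting them frees C4 with its oxygen O3 as a separate molecule, `[C-:4]#[O+:3]`. Every other change lies on a bond that already exists in the reactant, and two atoms that start unbonded stay unbonded. The reactant `[O:10]=[C:6]1[CH:5]=[C:8](c2ccccc2-c2ccccc2)[O:1][C:4]1=[O:3]` is a five-membered ring of O1, C4, C6, C5 and C8. O1 is the ring oxygen, bonded to C4 and to C8. C4 carries O3 as a carbonyl oxygen, so it is the carbon of a cyclic ester group. C6, its neighbour in the ring, carries O10 as a ketone oxygen. C5 and C8 are joined by the one double bond between ring carbons. The open product `[O:10]=[C:6]=[CH:5][C:8](=[O:1])c1ccccc1-c1ccccc1` keeps the chain of C8, C5, C6 and O10, with O1 still on C8.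

The step drawn here, read from left to right, is a loss of carbon monoxide from a furan-2,3-dione to an alpha-oxoketene.

Along that chain the drawn structures differ bond by bond. O1-C8 rises to a double bond, and O1, a ring oxygen on the left of the arrow, ends as the ketone oxygen at C8. C5-C8 drops to a single bond. C6-C5 rises to a double bond, which gives the ketene unit of C5, C6 and O10. O10 is drawn with a double bond to C6 on both sides of the arrow. C4-O3 goes from the double bond of the ester group to the triple bond of carbon monoxide, drawn with a formal negative charge on C4 and a formal positive charge on O3.

The substituent of this step stands on C8: a benzene ring bound to C8 that bears a phenyl group at the ortho position, which makes a biphenyl group. C5, next to C8, bears one hydrogen. C4 and C6 bear only their oxygens and their ring neighbours. The biphenyl group stays on C8 from reactant to product, and the hydrogen stays on C5.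

Counted from the minimum at the reactant end of the path, the energies are electronic, at B3LYP-D3(BJ)/def2-SVP in the gas phase; how far a bond has come is measured by the share made of its change in Wiberg bond order from end to end of the path. The step has a barrier of 28.6 kcal/mol and a reaction energy of +18.5 kcal/mol. The saddle point in numbers: O1-C4 2.05 Å (bond order 0.26) and C4-C6 2.07 Å (bond order 0.37). At the saddle point the two breaking bonds have come 66% of their way on the mean; its class, 158 steps computed alike, has a median of 69%, with eight of ten from 65% to 74%: this step lies at the lower edge of that span, within a point of its end. Of these steps the half with a reaction energy of +18.8 kcal/mol or under has its saddle points at a median of 67%, the other half at 72%: in this class the bonds have come less far at the saddle points of the less uphill steps; this step is of the less uphill half. Three classes computed alike, in the order of their median reaction energies, each with that median and with the median of how far the bonds have come at its saddle points: 166 steps of the kind a 1,3-dipolar cycloaddition of a nitrile ylide to an alkene: -61.9 kcal/mol, 23%; 299 steps of the kind a 1,3-dipolar cycloaddition of a sulfine (a thiocarbonyl oxide) to an alkene: -30.6 kcal/mol, 37%; this step's own class, 158 steps: +18.8 kcal/mol, 69%. Over the steps of this step's class the bond in O1-C4's place is the further along at the saddle point in 78 of every 100, the one in C4-C6's place in 0; in 22 the two are level or no call can be made; in this step O1-C4 is the further along. In this step's class the bonds have come within 5 points of the class's median in eight of ten or more of the steps: so much to allow for on a next step of the class; less far the less uphill that next step is. At the more reliable ωB97M-V/def2-TZVP the median reaction energy for the 1,3-dipolar cycloaddition of a nitrile ylide to an alkene would be about -70 kcal/mol in place of -61.9 kcal/mol. At ωB97M-V/def2-TZVP the median reaction energy for the 1,3-dipolar cycloaddition of a sulfine to an alkene would be about -27 kcal/mol in place of -30.6 kcal/mol.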